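`O=[S:3]1(=O)[CH2:9][C:4](F)=[CH:1][C@@H:2]1c1ccccc1>>O=[S:3]=O.F[C:4](=[CH2:9])/[CH:1]=[CH:2]/c1ccccc1`

`O=[S:3]1(=O)[CH2:9][C:4](C(F)(F)F)=[CH:1][C@H:2]1c1ccccc1>>O=[S:3]=O.FC(F)(F)[C:4](=[CH2:9])/[CH:1]=[CH:2]/c1ccccc1`

As drawn, from left to right, either reaction is a cheletropic loss of sulfur dioxide from a 3-sulfolene to a diene.

The single change of substituent between the two structures is the group on C4: the fluoro member carries a fluorine atom there, and the trifluoromethyl member carries a trifluoromethyl group, attached through its carbon. Each reactant is a five-membered ring of one sulfur atom and four carbon atoms, with two oxygen atoms doubly bonded to the sulfur. In both members the ring runs S3, C9, C4, C1, C2 and back to S3. C9 is a methylene carbon, C4-C1 is the double bond of the ring, and C2 bears one hydrogen and a phenyl group. Two bonds break in both reactions, C9-S3 and C2-S3, and the sulfur atom departs with its two oxygen atoms. In the carbon chain that remains, C4-C1 drops to a single bond, C9-C4 rises to a double bond, and C1-C2 rises to a double bond. The changed group stands on an atom that holds no bond to S3: C4 is next to C9, a carbon whose bond to sulfur breaks, and it is separated from C2, the other such carbon, by C1. The products are sulfur dioxide and an open-chain diene, whose two double bonds are joined through C4-C1, with a methylene end at C9, the phenyl group on C2 at the other end, and the varied group on the inner carbon C4.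

Both members' barriers are counted from the reactant at its lowest located minimum; gaps of 1.0 kcal/mol or less are left uncalled; the energies in both media rest on the geometries optimised in the gas phase; the kind of energy and the level stay the same throughout: electronic energy, at B3LYP-D3(BJ)/def2-SVP. The barriers in the gas phase are 14.6 kcal/mol for the fluoro member and 16.3 kcal/mol for the trifluoromethyl member: the fluoro member has the lower one, by 1.7 kcal/mol. For the fluoro member the barrier in a conductor-like polarizable continuum model of toluene is 14.7 kcal/mol, for the trifluoromethyl member it is 16.7 kcal/mol, a gap of 2.0 kcal/mol with the fluoro member as the lower. From the gas phase to the conductor-like model of toluene the fluoro member's barrier moves by +0.1 kcal/mol and the trifluoromethyl member's by +0.4 kcal/mol; with its sign, as the trifluoromethyl member's barrier less the fluoro member's, the gap reads +1.7 kcal/mol and then +2.0 kcal/mol: a move of 0.3 kcal/mol. Taking the counted pairs of the class together, 397 pairs of 293 reactions, a gap moves by 0.4 kcal/mol in the median where a barrier moves by 0.6 kcal/mol (sizes alone), and by 0.8 kcal/mol or less in eight pairs of ten; of the 225 pairs whose gap is called in the gas phase, the order is kept in the conductor-like model of toluene by 197, turned round by none and too close to call for 28; the count holds this pair too. With a further pair of the class in view, the gap in the gas phase carries over to the conductor-like model of toluene as it is, within 0.8 kcal/mol in eight cases of ten; a barrier by itself moves by 0.6 kcal/mol in the median, more than a gap (0.4 kcal/mol) but less than twice as far; how true the continuum model is lies outside these numbers. Here the gap moves by 0.3 kcal/mol and so lies within the 0.8 kcal/mol that eight of ten keep; the pair's order holds: the fluoro member has the lower barrier in the gas phase and in the conductor-like model of toluene.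

How often such an estimate holds was counted on some computed cases of the class; for further cases it may hold less often.

Outside that comparison, on the same geometries, the more reliable ωB97M-V/def2-TZVP gives gas-phase barriers of 28.0 kcal/mol for the fluoro member and 30.4 kcal/mol for the trifluoromethyl member.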